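The forecaster could see the two drawn structures, the list of bonds that change, and the method that was going to be applied. It could see no energy, no distance and no geometry from the calculation itself. The starting material is `C=C(C=O)/C(C)=N/O`, and with labels on the reacting atoms the step is written `C=[C:4]([CH:2]=O)/[C:9](C)=[N:3]/O>>C=[C:4]=[C:9](C)[N:3](O)[CH:2]=O`.

Reading the drawing is straightforward. The formyl carbon C2 sits on the alkene carbon C4. C4 is joined to C9, which carries a methyl group and is double-bonded to the oxime nitrogen N3. In the product `C=[C:4]=[C:9](C)[N:3](O)[CH:2]=O` the formyl group stands on nitrogen. C2-N3 forms and C4-C2 breaks. C9-C4 rises to a double bond, which turns C4 into the middle carbon of an allene, and C9-N3 drops to a single bond. The four atoms C2, C4, C9 and N3 make up the ring of the transition state.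

From that picture the forecaster reasoned toward a barrier. It thought that moving an acyl carbon across three atoms should be costly. The forecaster argued that a strong carbon-carbon bond would have to be stretched a long way while the nitrogen reorganised its lone pair to take on the new bond. The small ring and the need to build an allene were expected to keep the climb high. The forecaster held that the carbonyl of the migrating group would steady the bridging carbon, so that the cost should stay somewhat under that of a shift without such help.

On the look of the transition state, the forecaster assumed that product and reactant would lie close in energy. It reasoned that the saddle point should therefore sit in the middle of the path. The two partial bonds were expected to be of almost equal length. The forecaster thought that the breaking bond would be the slightly longer one, because carbon-carbon bonds are longer by nature and because the nitrogen end should gain some stabilisation at the start.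

Now to the geometry that the calculation gives. The starting minimum has C4-C2 measuring 1.51 Å at the reactant end of the path. At the saddle point the calculation finds C2-N3 at 1.50 Å and C4-C2 at 1.95 Å at the transition state, and the finished product shows C2-N3 measuring 1.36 Å at the product end of the path.

How far has each bond gone at that point? For this question, by bond order is meant the Wiberg bond order in the IAO basis, by charge the IAO charge, at B3LYP-D3(BJ)/def2-SVP. The calculation gives a C2-N3 bond order of 0.84 at the transition state and a C4-C2 bond order of 0.49. Counted as progress, C2-N3 stands at 68% of its change in bond order, and C4-C2 stands at 53% of its change in bond order. As for the sequence, at the transition state, C2-N3 is further along than C4-C2. The two flanking bonds of the ring come out with a C9-C4 bond order of 1.32 at the transition state and a C9-N3 bond order of 1.40. The nitrogen carries a charge of -0.13 e on N3 at the reactant end of the path and a charge of 0.08 e on N3 at the transition state.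

The next question is how high the climb is. A word on conventions: what follows is electronic energy at ωB97M-V/def2-TZVP on geometries from B3LYP-D3(BJ)/def2-SVP in the gas phase wherever nothing else is named, with each barrier counted from the minimum at the reactant end of the path. The calculation gives a barrier of 57.5 kcal/mol in electronic energy above the minimum at the reactant end of the path at ωB97M-V/def2-TZVP//B3LYP-D3(BJ)/def2-SVP in the gas phase. A check with other functionals is available: on this one geometry the barrier in electronic energy above the minimum at the reactant end of the path in the gas phase comes to 55.7 kcal/mol at B3LYP-D3(BJ)/def2-SVP, 57.2 kcal/mol at M06-2X/def2-TZVP and 57.5 kcal/mol at ωB97M-V/def2-TZVP. For the balance between the two ends, the calculation gives a reaction energy of 16.4 kcal/mol in electronic energy between the minima at the two ends of the path at ωB97M-V/def2-TZVP//B3LYP-D3(BJ)/def2-SVP in the gas phase. At this level the product lies further above the reactant than the forecaster had assumed.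

That leaves the four guesses, taken one at a time. On the height of the climb: the blind forecast of 38.0 kcal/mol for the barrier in electronic energy above the minimum at the reactant end of the path at ωB97M-V/def2-TZVP//B3LYP-D3(BJ)/def2-SVP in the gas phase came out 19.5 kcal/mol too low. On the new bond to nitrogen: the blind forecast of 1.95 Å for C2-N3 at the transition state came out 0.45 Å too long. On the bond being given up: the forecast of 2.05 Å for C4-C2 came out 0.10 Å too long, which counts as a hit. On where the saddle point stands along the path: the blind forecast that the transition state would be central does not hold: this is a late transition state.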